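The ketone `C[C@@H:7]1[CH:1]=[C:6](c2ccccn2)[CH2:2][C:5]1=[O:4]` carries a methyl group on C7 and a pyridyl group on C6, and the pyridyl group is bonded through the ring carbon next to its nitrogen. C7 is a stereocentre with one hydrogen, and it stands directly beside the carbonyl carbon C5. On the other side of C5 lies C2, a methylene carbon. C1 bears one hydrogen.

What is the reaction as drawn? It is `C[C@@H:7]1[CH:1]=[C:6](c2ccccn2)[CH2:2][C:5]1=[O:4]>>C/[CH:7]=[CH:1]/[C:6](c1ccccn1)=[CH2:2].[C-:5]#[O+:4]`. The step drawn here, read from left to right, is a cheletropic loss of carbon monoxide from a cyclic ketone to a diene.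

Which ring is involved? The carbon atoms C7, C1, C6, C2 and C5 make up a five-membered ring. C1-C6 is its one carbon-carbon double bond, and O4 is double-bonded to C5 outside the ring.

Which bonds are lost? C5 is held in the ring by two single bonds, C7-C5 and C2-C5. Both break in this step, and the ring opens. No bond forms between atoms that were unbonded in the ketone.

What happens to the bonds that remain? C7-C1 rises to a double bond, and C6-C2 rises to a double bond. C1-C6 drops to a single bond. C5-O4, a double bond in the ketone, is drawn as a triple bond in `[C-:5]#[O+:4]`, with a formal negative charge on C5 and a formal positive charge on O4.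

What does each carbon of the diene `[CH2:2]=[C:6](/[CH:1]=[CH:7]/C)c1ccccn1` bear? C7 has its methyl group and one hydrogen and is no longer a stereocentre; the methyl group and C6 stand trans across C7-C1. C2 is a terminal methylene carbon, and C6 keeps the pyridyl group.

Both barriers are electronic energies in the gas phase, counted from the reactant at its lowest located minimum, on geometries from B3LYP-D3(BJ)/def2-SVP.

The barrier of this step: 52.0 kcal/mol at B3LYP-D3(BJ)/def2-SVP; 48.5 kcal/mol at B3LYP-D3(BJ)/def2-TZVP; the move, -3.5 kcal/mol. The class's own record, 378 steps computed alike: a median move of -3.5 kcal/mol, eight of ten from -4.0 kcal/mol to -2.7 kcal/mol: this step lies inside that span. What to allow for on a next step of this class computed alike: 0.8 kcal/mol around the barrier at B3LYP-D3(BJ)/def2-SVP with the class's median added, as in eight of ten or more of these steps. On this step itself 52.0 kcal/mol with the median added gives 48.5 kcal/mol, 0.0 kcal/mol from the 48.5 kcal/mol at B3LYP-D3(BJ)/def2-TZVP: within that allowance.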